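For `CC(C)(C)[S@:5]([S:8][CH3:6])=[O:2]>>[CH2:6]=[S:8].CC(C)(C)[S:5][OH:2]`, the bonds to make and break: H6-O2 forms, H6-C6 breaks and S8-S5 breaks. The step drawn here, read from left to right, is a syn elimination of a thiosulfinate over five centres, giving a thiocarbonyl compound and a sulfenic acid. The reactant `[CH3:6][S:8][S@:5](=[O:2])C(C)(C)C` has S5 drawn as a stereocentre, and S5 carries three partners: O2 on a double bond, a tert-butyl group, and S8. S8 is a divalent sulfur, joined to S5 and to C6, and C6 is a methyl carbon with H6 among its three hydrogens. C6-S8 rises to a double bond in `[CH2:6]=[S:8]`, the thiocarbonyl product, where C6 has two hydrogens and S8 has no other partner. S5-O2 drops to a single bond in `CC(C)(C)[S:5][OH:2]`, the sulfenic acid, where S5 holds the tert-butyl group and O2 is a hydroxyl oxygen. At the saddle point the reacting atoms H6, C6, S8, S5 and O2 form a ring of five atoms. Each barrier stands above the reactant at its lowest located minimum; the level is B3LYP-D3(BJ)/def2-SVP throughout, and the kind of energy is electronic; no structure was relaxed in a solvent model: each such model acts on the gas-phase geometries as they are. From a conductor-like polarizable continuum model of acetonitrile to the SMD (solvation model based on density) continuum model of acetonitrile this step's barrier goes from 19.3 kcal/mol to 18.8 kcal/mol; that makes a shift of -0.5 kcal/mol. Taking the 89 counted steps of the class together, the shift of the barrier has -0.5 kcal/mol as its median and -0.7 kcal/mol to -0.3 kcal/mol as the span of eight in ten; this step, itself counted, lies within that span. Should a further step of the class come up, the class's rule gives that step's barrier in the SMD model of acetonitrile as the one in the conductor-like model of acetonitrile less 0.5 kcal/mol; the margin on that is 0.2 kcal/mol, the span's greatest distance from the median; the margin is as wide as the shift scatters in the class and says nothing of a model's accuracy. Put to this step, the rule gives 19.3 kcal/mol less 0.5 kcal/mol, or 18.8 kcal/mol: to the tenth the barrier computed in the SMD model of acetonitrile; had nothing been taken off, 0.5 kcal/mol would lie between the two. The def2-SVP basis is too small for the bonds of oxidised sulfur. On the same geometries the more reliable ωB97M-V/def2-TZVP puts this step's gas-phase barrier 10.1 kcal/mol higher than B3LYP-D3(BJ)/def2-SVP does.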